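Question: which bonds change between the labelled atoms in `C[Si](C)(C)[CH2:9][c:1]1[n:7][o:6][c:8](=O)[o:4]1>>C[Si](C)(C)[CH2:9][N:7]=[C:1]=[O:4].O=[C:8]=[O:6]`, and how high is the barrier of this step?

As drawn, C1 carries a methylene group, C9, and C9 carries a trimethylsilyl group. The silicon keeps its three methyl groups and its bond to C9 on both sides of the arrow. The reactant `C[Si](C)(C)[CH2:9][c:1]1[n:7][o:6][c:8](=O)[o:4]1` is a five-membered ring of two carbons, two oxygens and one nitrogen, with a third oxygen outside the ring as a carbonyl group. Going round the ring from C1, the atoms are N7, O6, C8 and O4, and O4 closes back onto C1. C1 therefore has N7 and O4 as its ring neighbours, and C8 has O6, O4 and the carbonyl oxygen as its neighbours. Every atom in the drawing is neutral.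

As drawn, from left to right, this step is a loss of carbon dioxide from a dioxazolone to an isocyanate (the Lossen type).

Three bonds of the reactant break: C9-C1, N7-O6 and C8-O4. One new bond forms, C9-N7, and it joins the methylene carbon to the ring nitrogen. The two broken ring bonds divide the ring into two fragments: one holds C1, N7 and O4, and the other holds C8, O6 and the carbonyl oxygen. The first fragment, with C9 now bonded to N7, is the open chain of the isocyanate `C[Si](C)(C)[CH2:9][N:7]=[C:1]=[O:4]`, where N7 is doubly bonded to C1 and C1-O4 rises to a double bond. C1 bears no carbon substituent here, and C9 still has its two hydrogens and the silicon. The other fragment is carbon dioxide `O=[C:8]=[O:6]`, where O6-C8 rises to a double bond.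

In this class one molecule passes through the saddle point; level, geometries and harmonic frequencies: B3LYP-D3(BJ)/def2-SVP, gas phase; both barriers count from the reactant at its lowest located minimum. Added here is the change in zero-point energy, the energy that a molecule's vibrations keep even at absolute zero. In electronic energy 38.1 kcal/mol, with zero-point energy 34.9 kcal/mol: this reaction's correction comes to -3.2 kcal/mol. In the 233 reactions counted for this class the median correction is -3.2 kcal/mol, four in five from -3.3 kcal/mol to -3.0 kcal/mol. What to try on a further reaction of the class: take off 3.2 kcal/mol, allow a margin of 0.2 kcal/mol; at least four cases in five stayed inside that. Here: 34.9 kcal/mol with the median correction, 34.9 kcal/mol by the calculation: 0.0 kcal/mol apart, inside the margin.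

How often such an estimate holds was counted on some computed cases of the class; for further cases it may hold less often.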